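Which bonds change in the step `[H]/N=[C:4]1\[N:2]=[CH:1]C[C:7]1=C>>C=[C:7]1C[CH:1]1[N:2]=[C:4]=N`, and where does its barrier stand among the steps of its class?

In the reactant, C4 carries an exocyclic imine group whose nitrogen bears one hydrogen, and C4 is bonded to the ring nitrogen N2 and to C7. C7 carries an exocyclic methylene group and is also bonded to a ring methylene group. That ring methylene group links C7 to C1, a carbon that bears one hydrogen and stands in a double bond to N2. N2 bears no hydrogen and stands between C1 and C4. The ring atoms are C4, N2, C1, the ring methylene carbon and C7, so the reactant is a five-membered ring with one double bond inside the ring and two exocyclic double bonds. Its class: steps of two public data sets, computed anew, in which bonds between the same elements form, break and change their order in the same pattern.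

Reactant and product are isomers. C4-C7 breaks, and this opens the five-membered ring. C7-C1 forms. C1-N2 drops to a single bond. C4-N2 rises to a double bond. At the saddle point, C1, N2, C4 and C7 form a ring of four atoms. The product `C=[C:7]1C[CH:1]1[N:2]=[C:4]=N` holds a new three-membered ring made of C1, C7 and the ring methylene carbon; C7 keeps its exocyclic methylene group, and C1 keeps its hydrogen and now bears N2 as a substituent outside the ring. N2 and C4 belong to a carbodiimide chain, in which C4 has double bonds to two nitrogens and the end nitrogen keeps its hydrogen.

The geometries come from B3LYP-D3(BJ)/def2-SVP; the barriers, electronic energies in the gas phase, count from the minimum at the reactant end of the path. This step's barrier reads 89.8 kcal/mol at M06-2X/def2-TZVP and 92.8 kcal/mol at ωB97M-V/def2-TZVP, a move by +3.0 kcal/mol. In its class, 135 steps computed alike, the same change comes to +0.7 kcal/mol in the median and to between -1.7 kcal/mol and +2.5 kcal/mol in eight of ten: this step lies over the upper end of that span. In eight of ten or more of these steps the class's median, added to the barrier at M06-2X/def2-TZVP, gave the barrier at ωB97M-V/def2-TZVP to within 2.4 kcal/mol: on a next step of the class computed alike allow for that much. For this step too the sum came within the allowance: 90.5 kcal/mol, 2.3 kcal/mol from its barrier at ωB97M-V/def2-TZVP; that allowance is the span's longer side: a step can lie beyond the nearer end of the span and within the allowance; without the median added the miss is 3.0 kcal/mol; this step is itself among the 135 steps counted.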